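`[C:5]([NH:3][c:8]1cc(OCCN)cc2c1nccc2)([c:1]1[n:4]ccc[n:2]1)=[O:7]`

The bond that turns is C5-N3, the link between the carbonyl carbon and the nitrogen of the amide that joins a quinoline to a pyrimidine: `[C:5]([NH:3][c:8]1cc(OCCN)cc2c1nccc2)([c:1]1[n:4]ccc[n:2]1)=[O:7]`. The step is a turn about the bond from carbon to nitrogen of an N-aryl amide. N3 carries H3 and the quinoline carbon C8, while C5 carries O7 and the pyrimidine carbon C1, whose ring neighbours are N2 and N4. An aminoethoxy chain sits on the same benzene ring of the quinoline as C8. The side of O7 is held by H3 in the first minimum and by C8 in the second minimum. OrbMol v2 (a neural network potential) gave energies and structures.

The forecaster read the first minimum as the less favoured cis-type amide, its two aromatic groups crowding each other, at least one forced out of the amide plane at a cost in conjugation, and N3-H3 unable to reach either ring nitrogen. The second minimum looked like the usual trans-type amide, where H3 could sit between the quinoline ring nitrogen and N2 or N4 in a bifurcated pair of hydrogen bonds while the whole system lay flat. A mild contact between O7 and the quinoline hydrogen beside C8 seemed a further gain, and the pyrimidine nitrogens, mistakenly taken to point away from O7 (in a flat form one of them must lie beside it), were judged to suffer little repulsion. The forecaster therefore placed the end far below the start, well beyond the gap of an ordinary anilide. The barrier, in this reading, meant breaking the resonance from nitrogen into the carbonyl: the electron-poor pyrimidine acyl group strengthened it a little, and the aryl group on nitrogen competed for the lone pair and weakened it. A start already strained and partly twisted, with a saddle point beginning to gain hydrogen-bond contact, pointed to a climb shorter than that of a normal secondary amide. At the transition state the C5-N3 bond was expected to lose its partial double character and stretch.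

The energies come first. Barriers start from the starting minimum, as gas-phase electronic energy. The computation yields a climb of 13.6 kcal/mol to the saddle point and 20.5 kcal/mol for the reverse step. The path was followed from one starting conformer. The end lies 6.9 kcal/mol below the start. For the barrier the forecast came to 13.0 kcal/mol, 0.6 kcal/mol too low. The guess for end minus start, -11.0 kcal/mol, proved 4.1 kcal/mol too low.

The geometry follows the same three points. At the transition state the torsion angle O7-C5-N3-H3 comes to 76°; it is about 15° in the first minimum and about 180° in the second minimum. The dihedral angle O7-C5-N3-C8 moves from about -175° through -61° at the transition state to about 0°. At the saddle point both groups on N3 lean toward O7, one on each face of the carbonyl plane. In the first minimum C5-N3 is 1.37 Å, at the transition state 1.43 Å, in the second minimum 1.36 Å. The forecast of 1.43 Å for the axis at the transition state met the computed value. In the first minimum the angle sum at N3 is 359°, at the saddle point about 345°, in the second minimum 360°. C5-O7 goes from 1.21 Å through 1.20 Å in the transition state to 1.21 Å.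

The two aromatic groups join the turn. A turn about C8-N3 comes with the motion. A turn about C5-C1 comes with the motion. The departure from flat about C5-C1 goes from about 70° in the first minimum to about 60° in the transition structure and to about 0° in the second minimum. H3···N2 moves from 3.8 Å through 3.3 Å in the transition state to 2.2 Å. The potential was fitted to ωB97M-V with def2-TZVPD. All the values above come from that one route. Only one of the two paths over the top was computed.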